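`[CH2:4]1[CH:2]([CH2:7][CH2:1][CH2:3][CH2:5]1)[C@H:6]1[C@@]2([C@@H](C(O)=O)CC1)C[C@@H]([C@@](O)(CC2)C)O`

The part that moves is the saturated carbocycle C2-C7-C1-C3-C5-C4, attached through the bond C2-C6 to a cyclopentane. `[CH2:4]1[CH:2]([CH2:7][CH2:1][CH2:3][CH2:5]1)[C@H:6]1[C@@]2([C@@H](C(O)=O)CC1)C[C@@H]([C@@](O)(CC2)C)O` The motion is a cyclohexane ring leaving its chair. Every ring atom apart from C2 carries hydrogens alone, and C6 lies next to a spiro carbon, which also anchors a carbocycle bearing a methyl group and a diol. The carboxylic acid sits on the other cyclopentane neighbour of that spiro carbon. A neural network potential named OrbMol v2 produced both energies and geometries. From the chair the ring goes over to a twist-boat. In the chair, C6 on C2 is equatorial.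

The forecaster began with the ring itself: apart from C6 on C2, every position carried only hydrogens, and the baseline for both barrier and endpoint was therefore taken from unsubstituted cyclohexane. C6 was judged a bulky substituent, a branched carbon beside a quaternary centre, and the rotamer about C2-C6 was thought likely to tuck the hydrogen on C2 toward that centre. On the way to the half-chair, the forecaster reasoned, torsions around part of the ring flattened and eclipsed, but the path could keep C2 away from the flattest segment. The substituent was thought able to stay pseudo-equatorial in the twist-boat, and only a small extra penalty was allowed, from slightly worse contacts with the spiro-side groups. The diol and the carboxylic acid were dismissed as distant spectators, with at most a slight shift in weak dispersion contact between the rings. The commitment was to a barrier slightly above the parent value and an endpoint slightly above the parent twist-boat.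

The calculation followed the ring from the chair across a transition state to the twist-boat. Barriers start from the first minimum, in gas-phase electronic energy. Along this path the ring crosses an 11.1 kcal/mol barrier. A single initial conformer lies behind the barrier. The guess for the barrier, 10.9 kcal/mol, came out 0.2 kcal/mol too low. The end lies 5.3 kcal/mol above the start. The guess of 6.0 kcal/mol for end minus start proved 0.7 kcal/mol too high. The twist-boat sits behind a return barrier of 5.8 kcal/mol. The potential stands in for ωB97M-V in def2-TZVPD. The total pucker of the ring is 0.58 Å in the chair, 0.58 Å at the saddle point and 0.80 Å in the twist-boat. The step stops short of the opposite chair, which was not computed.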